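`C[C:3](=[O:6])/[CH:2]=[CH:4]\[O:7][C:1](=O)C(F)F>>C/[C:3]([O:6][C:1](=O)C(F)F)=[CH:2]/[CH:4]=[O:7]`

`C[C:3](=[O:6])/[CH:2]=[CH:4]\[O:7][CH:1]=O>>C/[C:3]([O:6][CH:1]=O)=[CH:2]/[CH:4]=[O:7]`

One class holds both reactions shown: taken from left to right as drawn, either one is a 1,5-shift of an acyl group between the two oxygens of an enol ester of a 1,3-dicarbonyl compound.

C1 carries a difluoromethyl group in the difluoromethyl member and a hydrogen atom in the hydrogen member, and that is the one change between the two structures. On the left-hand side of each reaction stands a methyl ketone, with C3 as its carbonyl carbon and O6 as its carbonyl oxygen; its C2 bears C4, an enol carbon, and the ester oxygen O7 on C4 links this chain to the carbonyl carbon C1. On the right-hand side stands an aldehyde, with C4 as its carbonyl carbon and O7 as its carbonyl oxygen; C2 bears C3, the enol carbon that holds the methyl group, and the ester oxygen O6 on C3 links the chain to C1. For both reactions the bond changes are the same. The O6-C1 bond forms and the O7-C1 bond breaks. C3-C2 rises to a double bond. C4-O7 rises to a double bond. O6-C3 drops to a single bond. C2-C4 drops to a single bond. The group that differs sits directly on C1, an atom whose bonds change, on both sides of each reaction.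

Right-hand side less left-hand side, taken between the reactant and the product, each at its lowest located minimum: that is either member's reaction energy; the four reaction energies are computed at B3LYP-D3(BJ)/def2-SVP for the gas phase; two reaction energies within 1.0 kcal/mol of each other are too close to call; otherwise the more negative one is named as the lower; reactants and products keep the structures optimised at B3LYP-D3(BJ)/def2-SVP, where their harmonic frequencies are computed as well; in the free energies the temperature is 298.15 K and each molecule is an ideal gas at 1 atm. The difluoromethyl member has a reaction energy of 0.7 kcal/mol in electronic energy, the hydrogen member one of 2.7 kcal/mol: a difference of 2.0 kcal/mol, and the difluoromethyl member lies lower. In free energy, 1.1 kcal/mol is computed as the reaction energy of the difluoromethyl member, 2.3 kcal/mol as that of the hydrogen member: the difluoromethyl member is lower in reaction energy by 1.2 kcal/mol. Subtracting the difluoromethyl member's reaction energy from the hydrogen member's gives the energy of a formal exchange: the hydrogen member's reaction forwards, the difluoromethyl member's backwards. Between electronic energy and free energy the shifts in reaction energy are +0.4 kcal/mol for the difluoromethyl member, -0.4 kcal/mol for the hydrogen member; the difference reads +2.0 kcal/mol in electronic energy and +1.2 kcal/mol in free energy and so changes by 0.8 kcal/mol. For 294 pairs from 224 reactions of the class, the median shift of a reaction energy is 0.4 kcal/mol in size, the median change of a difference 0.4 kcal/mol; eight in ten differences change by 0.8 kcal/mol or less; a lower member can be named in electronic energy in 76 pairs: in free energy the same member is lower in 54, the other in none, and the call is too close in 22; this pair is part of that count. Looking ahead to the next pair of this class, estimate the difference in free energy by the one in electronic energy; eight times out of ten the two lie within 0.8 kcal/mol; the lower member stays the lower in 54 of 76 pairs that can be ranked; here the difference is no steadier than a single reaction energy, whose median shift is 0.4 kcal/mol against 0.4 kcal/mol; the 0.8 kcal/mol reflects how the differences scatter, not how accurate the harmonic treatment is. For this pair the rule is off by 0.8 kcal/mol, a miss within the 0.8 kcal/mol that covers eight pairs in ten; in electronic energy as in free energy, the lower reaction energy belongs to the difluoromethyl member.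

How often such an estimate holds was counted on some computed cases of the class; for further cases it may hold less often.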